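`COC(=O)[N:1]=[N+:8]=[N-:7].CS(=O)(=O)[C:3](C)=[CH2:6]`

The ring of atoms in which the bonds change holds five atoms, N1, N8, N7, C6 and C3, in the reaction `COC(=O)[N:1]=[N+:8]=[N-:7].CS(=O)(=O)[C:3](C)=[CH2:6]>>COC(=O)[N:1]1[N:8]=[N:7][CH2:6][C@:3]1(C)S(C)(=O)=O`. One reactant is an azide, a chain of the three nitrogen atoms N1, N8 and N7, with a formal positive charge on the central N8 and a formal negative charge on the terminal N7. N1 bears a methoxycarbonyl group, so the carbonyl carbon of an ester-like unit sits directly on the reacting nitrogen. The other reactant is an alkene with the double bond C3-C6. C6 is a bare methylene end, while C3 bears a methyl group and a methylsulfonyl group, whose sulfur is joined directly to C3. Two bonds form: N1-C3 joins the substituted nitrogen to the substituted carbon, and N7-C6 joins the terminal nitrogen to the methylene end. In the same step N1-N8 drops to a single bond, and C3-C6 drops to a single bond. The product contains a new ring of three nitrogen atoms and two carbon atoms and carries no formal charges. C3 now bears four different groups.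
For this reaction's class there is a card (a summary in numbers, counted over reactions of one class), made from 31 reactions that we computed ourselves; as drawn, each is a 1,3-dipolar cycloaddition of an azide to an alkene; without exception they pair an azide with 1,1-dicyanoethene or a 1,1-disubstituted alkene; where a reaction has more than one path, the card counts the one that bonds the substituted carbon of the alkene to the substituted nitrogen of the azide. Energies are electronic energies at ωB97M-V/def2-TZVP//B3LYP-D3(BJ)/def2-SVP in the gas phase; a barrier counts from the separated molecules. From 16.0 kcal/mol to 20.4 kcal/mol run the middle eight tenths of the card's barriers; the median of all is 17.8 kcal/mol. Estimating each member by the median of all the others gives a mean absolute error of 1.3 kcal/mol, and 77% of the members come out within two kcal/mol. The estimate for this reaction is 17.7 kcal/mol: the median of the members beside it. Computed, this reaction's barrier comes to 21.5 kcal/mol. The range of eight in ten of the card's barriers has this one over its upper end. The estimate stands 3.8 kcal/mol too low, which is larger than the 1.3 kcal/mol that the card errs by on the mean. At the saddle point, N1-C3: between 2.17 Å and 2.32 Å in eight of ten of the card's reactions, 2.21 Å by the card's estimate, 2.20 Å in the calculation; N7-C6: between 1.88 Å and 2.10 Å in eight of ten of the card's reactions, 2.02 Å by the card's estimate, 2.06 Å in the calculation. N1-C3 is the longer of the two forming bonds in the card's estimate and in the calculation alike.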